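`C[S:4]Cc1cccc(F)c1.C=C[CH2:3][Cl:1]`

Sulfur S4 carries a methyl group and a benzyl group whose ring has a fluorine meta to the methylene carbon. C3 is a methylene carbon that bears Cl1 on one side and a vinyl group on the other. The step as drawn is `C[S:4]Cc1cccc(F)c1.C=C[CH2:3][Cl:1]>>C=C[CH2:3][S@+:4](C)Cc1cccc(F)c1.[Cl-:1]`. Two changes are marked: S4-C3 forms and C3-Cl1 breaks. S4 ends with three carbon neighbours and a formal positive charge, and Cl1 leaves as a chloride ion.

The step drawn here, read from left to right, is a bimolecular alkylation of a sulfide by an alkyl halide to a sulfonium salt.

From these structures the forecaster reasoned that S4 would attack C3 from the side opposite Cl1. It reasoned that the vinyl group beside C3 would lower the barrier relative to a plain primary chloride. S4 should be a moderately good nucleophile. The barrier was expected to be typical of a neutral sulfide displacing chloride from an activated primary carbon. The forecaster expected S4-C3 to form and C3-Cl1 to break together, in one smooth stage with no intermediate. The transition state should lie roughly midway, with S4-C3 partly made and C3-Cl1 partly broken.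

Now the calculation. From here on, energies are given in electronic energy at B3LYP-D3(BJ)/ma-def2-SVP (with p functions on hydrogen) in a conductor-like polarizable continuum model of acetonitrile, unless something else is named, and a barrier is counted from the complex of the two partners; the geometries were optimised in that medium too. In the same way, bond orders are Wiberg bond orders in the IAO basis and charges are IAO charges.

How many stages does the path have? The blind forecast that the path would run in one stage holds: the path has a single stage.

Take the atoms S4 and C3 and the bond C3-Cl1. For these, at 1% of the stretch of the path in which the bonds change the electronic energy at B3LYP-D3(BJ)/ma-def2-SVP (with p functions on hydrogen) in a conductor-like polarizable continuum model of acetonitrile is 3.1 kcal/mol above the complex of the two partners, with S4-C3 at 3.08 Å (bond order 0.03), C3-Cl1 at 1.94 Å (0.85).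

Where does the transition state lie? The transition state comes at 46% of the stretch of the path in which the bonds change.

And how far have the bonds changed there? The blind forecast that the transition state would be central holds: the two forming and breaking bonds have made 47% of their change in bond order at the transition state, on average: by that measure (under 40% early, over 60% late) it is central; where it lies on the way, in per cent of the stretch, is another measure.

Which of the two bonds stands further along at that point? C3-Cl1 is further along than S4-C3 at the transition state.

How high is the transition state? The calculation finds a 21.5 kcal/mol barrier in electronic energy above the complex of the two partners at ωB97M-V/def2-TZVP//B3LYP-D3(BJ)/ma-def2-SVP (with p functions on hydrogen) in a conductor-like polarizable continuum model of acetonitrile. On the path's own energies it finds an 11.1 kcal/mol barrier in electronic energy above the complex of the two partners at B3LYP-D3(BJ)/ma-def2-SVP (with p functions on hydrogen) in a conductor-like polarizable continuum model of acetonitrile. The blind forecast of 22.0 kcal/mol for the barrier in electronic energy above the complex of the two partners at B3LYP-D3(BJ)/ma-def2-SVP (with p functions on hydrogen) in a conductor-like polarizable continuum model of acetonitrile lies 10.9 kcal/mol over the calculated value.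

How do S4-C3 and C3-Cl1 stand in the middle of the stretch? At 50% of the stretch of the path in which the bonds change the electronic energy at B3LYP-D3(BJ)/ma-def2-SVP (with p functions on hydrogen) in a conductor-like polarizable continuum model of acetonitrile is 11.1 kcal/mol above the complex of the two partners, with S4-C3 at 2.59 Å (bond order 0.33), C3-Cl1 at 2.53 Å (0.31).

Do the two bonds change together, or one after the other? The blind forecast that the two bonds would change together along the path does not hold: along the path C3-Cl1 changes before S4-C3. C3-Cl1 reaches half of its change at 36% of the stretch of the path in which the bonds change, while S4-C3 reaches half of its change at 62% of that stretch.

Look once more at S4-C3 and C3-Cl1. For this pair, at 99% of the stretch of the path in which the bonds change the electronic energy at B3LYP-D3(BJ)/ma-def2-SVP (with p functions on hydrogen) in a conductor-like polarizable continuum model of acetonitrile is 0.8 kcal/mol below the complex of the two partners, with S4-C3 at 1.99 Å (bond order 0.84), C3-Cl1 at 3.07 Å (0.03). The point at 99% of that stretch is not the path's end: its energy stands 8.3 kcal/mol above the minimum at the product end of the path. The calculation gives a -9.1 kcal/mol reaction energy in electronic energy between the minima at the two ends of the path at B3LYP-D3(BJ)/ma-def2-SVP (with p functions on hydrogen) in a conductor-like polarizable continuum model of acetonitrile.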